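In `C/[CH:7]=[C:4](/C)N` the carbon C4 carries an amino group and a methyl group, and its double-bond neighbour C7 carries a methyl group and one hydrogen. In `[NH2:6][N:8]=[CH2:1]` the methylene carbon C1 is doubly bonded to N8, and N8 is singly bonded to N6, an amino nitrogen that holds the hydrogen H6. The product `[H]/[N:6]=[N:8]/[CH2:1][C:4](C)(N)[CH2:7]C` shows what has to happen between the two molecules. C4-C1 forms, which makes C4 a carbon with four different neighbours: the methyl group, the amino group, C1 and C7. N6-H6 breaks and C7-H6 forms, so that H6 ends on the carbon next to the new bond. Around these changes the double bonds are redrawn. C4-C7 drops to a single bond, C1-N8 drops to a single bond, and N6-N8 rises to a double bond, leaving a diazene end with one hydrogen on N6. All six changes belong to the same step. At the saddle point the reacting atoms C1, C4, C7, H6, N6 and N8 form a ring of six atoms.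

The saddle point and the minima on both sides were optimised at B3LYP-D3(BJ)/def2-SVP in the gas phase; every other level enters as a single point on those geometries. Two questions are open. How high is the barrier of this hydrogen shift with carbon-carbon bond formation at each level? And by how much does each of the other levels differ from the level of the geometries?

A convention comes before the energies: unless something else is named, an energy here is an electronic energy at B3LYP-D3(BJ)/def2-SVP in the gas phase, and a barrier is counted from the separated molecules. For this saddle point, the barrier in electronic energy above the separated molecules in the gas phase, always with the saddle point and the minima on both sides as optimised at B3LYP-D3(BJ)/def2-SVP, comes to 23.3 kcal/mol at B3LYP-D3(BJ)/def2-SVP, 30.7 kcal/mol at B3LYP/def2-SVP, 30.9 kcal/mol at M06-2X/def2-TZVP and 30.8 kcal/mol at ωB97M-V/def2-TZVP.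

The differences against the level of the geometries are taken in the same order of levels. With the same basis set, going from B3LYP-D3(BJ)/def2-SVP to B3LYP/def2-SVP//B3LYP-D3(BJ)/def2-SVP, in electronic energy in the gas phase, raises the barrier, counted from the separated molecules, by 7.4 kcal/mol. Next, going from B3LYP-D3(BJ)/def2-SVP to M06-2X/def2-TZVP//B3LYP-D3(BJ)/def2-SVP, in electronic energy in the gas phase, raises the barrier, counted from the separated molecules, by 7.5 kcal/mol. Finally, going from B3LYP-D3(BJ)/def2-SVP to ωB97M-V/def2-TZVP//B3LYP-D3(BJ)/def2-SVP, in electronic energy in the gas phase, raises the barrier, counted from the separated molecules, by 7.5 kcal/mol.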